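`[CH:6]#[N+:3][CH2-:5].C[C:8](C)=[CH:1]C(F)F`

What happens to this ring closure when the hydrogen on C6 is swapped for a methyl group?

Let us begin with the drawing, before any energy, and read it patiently: `[CH:6]#[N+:3][CH2-:5].C[C:8](C)=[CH:1]C(F)F>>C[C:8]1(C)[CH:6]=[N:3][CH2:5][C@@H:1]1C(F)F`. The molecule on the left, `[CH:6]#[N+:3][CH2-:5]`, is a nitrile ylide. C6 carries a hydrogen, N3 carries a formal positive charge, and C5 is a methylene end with a formal negative charge. In the other member, `[CH2-:5][N+:3]#[C:6]C`, a methyl group stands on C6 in place of that hydrogen. The alkene partner is `C[C:8](C)=[CH:1]C(F)F`. Its C8 bears two methyl groups, and its C1 bears a hydrogen and the difluoromethyl group. Two bonds form: C6-C8 and C5-C1. The group that changes sits directly on an atom that forms a new bond, and the partner at that bond is the carbon with the two methyl groups.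

The forecaster reasoned that a methyl group on C6 would push a little density into the ylide and help the methyl member slightly. It expected two effects to weigh more heavily against that. The methyl group should settle the ylide itself, and the forecaster thought that this gain would have to be given up on the way to the transition state. The methyl group on C6 would also have to approach a carbon that already carries two methyl groups, at a real cost in energy. The forecaster concluded that the hydrogen member would have the lower barrier and that the gap would be moderate.

Energies are given in electronic energy at ωB97M-V/def2-TZVP//B3LYP-D3(BJ)/def2-SVP in the gas phase and a barrier is counted from the separated molecules, unless something else is named. On the direction of the effect, the blind forecast that the hydrogen member would have the lower barrier does not hold: the barrier in electronic energy above the separated molecules at ωB97M-V/def2-TZVP//B3LYP-D3(BJ)/def2-SVP in the gas phase for the methyl member, 5.8 kcal/mol, is lower than that for the hydrogen member, 7.4 kcal/mol. The blind forecast of 2.5 kcal/mol for the gap by which the hydrogen member would lie below the other, both barriers taken in electronic energy above the separated molecules at ωB97M-V/def2-TZVP//B3LYP-D3(BJ)/def2-SVP in the gas phase, came out 4.1 kcal/mol too large. Set side by side, the barrier in electronic energy above the separated molecules at ωB97M-V/def2-TZVP//B3LYP-D3(BJ)/def2-SVP in the gas phase of the methyl member lies 1.6 kcal/mol below that of the hydrogen member.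

Now let us go through the transition states, one bond at a time. The bond orders are of Wiberg's kind, in the IAO basis and the charges are IAO charges, at B3LYP-D3(BJ)/def2-SVP. The bond that forms at the changed atom is C6-C8. The two members are about the same in the C6-C8 distance, the charge on C8 and the charge on C1, all at the transition state. The other new bond is C5-C1, at the methylene end. C5-C1 at the transition state of the hydrogen member, 2.50 Å, is shorter than that bond at the transition state of the methyl member, 2.55 Å.

Within each member, the two distances can be set against each other. C6-C8 at the transition state of the hydrogen member, 2.38 Å, is shorter than C5-C1, 2.50 Å. C5-C1 at the transition state of the methyl member, 2.55 Å, is longer than C6-C8, 2.40 Å. At the transition state of the hydrogen member, C6-C8 and C5-C1 are about equally far along, and at the transition state of the methyl member, C6-C8 and C5-C1 are about equally far along. The transition state is early in both members.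

Next, look at the charges on the two ends of the ylide. The charge on C6 at the transition state of the methyl member, 0.05 e, is more positive than that at the transition state of the hydrogen member, -0.12 e. The charge on C5 at the transition state of the methyl member, -0.24 e, is more negative than that at the transition state of the hydrogen member, -0.21 e.

The step ends in the rings `CC1(C)C=NC[C@@H]1C(F)F` and `CC1=NC[C@H](C(F)F)C1(C)C`. The reaction energy in electronic energy between the separate, relaxed molecules of the two sides at ωB97M-V/def2-TZVP//B3LYP-D3(BJ)/def2-SVP in the gas phase for the hydrogen member, -76.2 kcal/mol, and that for the methyl member, -77.0 kcal/mol, are about the same.

One comparison remains, and you can weigh it against the gap above yourself. The barrier in electronic energy above the separated molecules at B3LYP-D3(BJ)/def2-SVP in the gas phase for the hydrogen member, 4.2 kcal/mol, is higher than that for the methyl member, 2.4 kcal/mol.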